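What bonds change in `O=c1o[cH:6][c:4](C(F)(F)F)[cH:7][cH:2]1.Br[C:8]#[CH:1]>>O=C1O[C@@H:6]2[C:4](C(F)(F)F)=[CH:7][C@H:2]1[C:8](Br)=[CH:1]2`, and what margin does the barrier of a further step of this class carry? As drawn, from left to right, this step is a Diels-Alder reaction of a 2-pyrone with an alkyne. Two bonds form: C2-C8, at the ring carbon beside the carbonyl carbon, and C6-C1, at the ring carbon beside the ring oxygen; none breaks. C2 and C6 each carry one hydrogen. C4, next to C6, bears the trifluoromethyl group, and C7, next to C2, bears a hydrogen. In the alkyne, C8 bears the bromine and C1 a hydrogen. C2-C7 and C4-C6 drop to single bonds, C7-C4 rises to a double bond, and the C8-C1 triple bond becomes a double bond. In the product, C2 and C6 are stereocentres joined by three two-atom bridges: C4 with C7, C1 with C8, and the ring oxygen with the carbonyl carbon. Barriers are told in electronic energy, at B3LYP-D3(BJ)/def2-SVP; a barrier is counted from the separated molecules; nothing was optimised in a solvent model: the gas-phase geometries are kept, and the energy in such a model is computed on them as they are. This step has a barrier of 18.6 kcal/mol in the gas phase and one of 19.0 kcal/mol in a conductor-like polarizable continuum model of toluene; that makes a shift of +0.4 kcal/mol. Among the steps counted for the class, 389 in all, the barrier shifts by a median of +0.7 kcal/mol, in eight of ten steps by +0.3 kcal/mol to +1.2 kcal/mol; this step is one of the counted; it lies within that span. If a further step of this class is in question, to get the barrier in the conductor-like model of toluene, add 0.7 kcal/mol to the one in the gas phase, the margin being 0.5 kcal/mol (so far does the span reach from its median); what the margin covers is the shift's spread among the counted steps, not a model's error; the margin of this class is larger than half of its median shift (0.5 kcal/mol against 0.7 kcal/mol): in eight of ten counted steps the barrier shifts the same way, by +0.3 kcal/mol at one end and +1.2 kcal/mol at the other. This step's barrier by the rule is 18.6 kcal/mol plus 0.7 kcal/mol, which is 19.3 kcal/mol; computed in the conductor-like model of toluene, the barrier is 19.0 kcal/mol, so that 0.3 kcal/mol lies between the two, inside the margin; the barrier in the gas phase, left as it is, lies 0.4 kcal/mol from the value computed in the conductor-like model of toluene.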